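Which bonds have to be made and broken in `CCC[C:8]#[N+:6][S-:9].C[Se][CH:1]=[CH2:2]>>CCC[C:8]1=[N:6][S:9][C@H:1]([Se]C)[CH2:2]1`?

The step drawn here, read from left to right, is a 1,3-dipolar cycloaddition of a nitrile sulfide to an alkene.

Two bonds have to be made: C8-C2 and S9-C1. None has to be broken outright. Two drawn bonds change their order: C8-N6 drops to a double bond and C2-C1 drops to a single bond.

Now the molecules. The nitrile sulfide is `CCC[C:8]#[N+:6][S-:9]`. Its C8 carries a propyl chain and a triple bond to N6; N6 bears the formal positive charge, and the terminal S9 bears the formal negative charge. The alkene is `[CH2:2]=[CH:1][Se]C`. Its C1 carries a methylselanyl group and one hydrogen, and C2 is a methylene end.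

The pairing as drawn joins C8 to the methylene carbon C2, and S9 to C1, the carbon that carries selenium. The product, `CCC[C:8]1=[N:6][S:9][C@H:1]([Se]C)[CH2:2]1`, has no formal charges as drawn, and its ring has five members: C8, N6, S9, C1 and C2. The selenium group stands on the ring carbon next to sulfur, and the propyl chain on the ring carbon double-bonded to N6. C1 is a stereocentre in the product.

One level serves throughout, B3LYP-D3(BJ)/def2-SVP, and the energies are electronic; the geometries are those optimised in the gas phase, and a solvent model enters by single-point energies on them; a barrier is counted from the separated molecules. From the gas phase to a conductor-like polarizable continuum model of toluene this step's barrier goes from 2.4 kcal/mol to 4.2 kcal/mol: the change of medium shifts the barrier by +1.8 kcal/mol. With 570 steps of this class counted, this change of medium moves the barrier by +1.4 kcal/mol in the median; +0.9 kcal/mol to +2.3 kcal/mol covers eight of ten steps; this step, itself counted, lies within that span. Turning to a further step of this class, the barrier in the conductor-like model of toluene is estimated as the one in the gas phase plus 1.4 kcal/mol; that estimate has a margin of 0.9 kcal/mol, the span's greatest distance from the median; the margin takes up the spread of the shift: how near a continuum model comes to a real solvent is another matter; at 0.9 kcal/mol the margin is over half of the median's 1.4 kcal/mol: the rule says which way the barrier shifts rather than how far. For the step at hand, 2.4 kcal/mol plus 1.4 kcal/mol gives 3.8 kcal/mol; in the conductor-like model of toluene the calculation finds 4.2 kcal/mol; the two lie 0.4 kcal/mol apart, inside the margin; without the 1.4 kcal/mol of the rule the gap is 1.8 kcal/mol.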